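`[Cl:7][C:2][Cl:3].CC(C)(C(F)(F)F)[C:8]#[CH:1]>>CC(C)(C(F)(F)F)[C:8]1=[CH:1][C:2]1([Cl:7])[Cl:3]`

`[Cl:7][C:2][Cl:3].CC(C)(C1OCCO1)[C:8]#[CH:1]>>CC(C)(C1OCCO1)[C:8]1=[CH:1][C:2]1([Cl:7])[Cl:3]`

Taken from left to right as drawn, each of the two reactions is an addition of a singlet carbene to an alkyne (a cyclopropene forms).

One change separates the two structures: the trifluoromethyl member carries a trifluoromethyl group where the 1,3-dioxolan-2-yl member carries a 1,3-dioxolan-2-yl group, joined through the ring carbon between its two oxygens. The rest of the drawings is shared, so one account covers both members. Left-hand side: two separate molecules. One is the carbene, with C2 bonded to Cl7 and Cl3 and to nothing else. The other is a terminal alkyne: C1 carries the hydrogen, C1-C8 is a triple bond, and C8 is bonded to a carbon holding two methyl groups and the changed group. Right-hand side: one molecule, a cyclopropene. It has two new bonds, C2-C1 and C2-C8, and these close a three-membered ring of C1, C2 and C8. Nothing breaks as drawn; C1-C8 is triple on the left and double on the right. Now the changed group, placed alike on both sides. It stands on none of C1, C2 and C8, and on no neighbour's place beside them: it hangs on the carbon with the two methyl groups, and that carbon is bonded to C8, so one carbon lies between the group and C8.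

The same structures, optimised at B3LYP-D3(BJ)/def2-SVP, are used for both kinds of energy, and the harmonic frequencies come from that level; lower means further towards the negative; at 1.0 kcal/mol or less apart, two reaction energies are too close to call; what is compared throughout is the reaction energy at B3LYP-D3(BJ)/def2-SVP in the gas phase; one definition serves both members: right-hand side less left-hand side, taken between the separate, relaxed molecules of the two sides; free energy is meant at 298.15 K, with each molecule as an ideal gas at 1 atm; two molecules end as one in both reactions: translation and rotation are given up for vibration, a loss of entropy that the free energy counts and the electronic energy does not.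

The trifluoromethyl member has a reaction energy of -74.4 kcal/mol in electronic energy, the 1,3-dioxolan-2-yl member one of -76.3 kcal/mol: a difference of 1.9 kcal/mol, and the 1,3-dioxolan-2-yl member lies lower.

For the reaction energy in free energy the calculation returns -59.0 kcal/mol for the trifluoromethyl member and -60.7 kcal/mol for the 1,3-dioxolan-2-yl member; the two differ by 1.7 kcal/mol, with the 1,3-dioxolan-2-yl member the lower.

The difference, the 1,3-dioxolan-2-yl member's reaction energy less the trifluoromethyl member's, is itself a reaction energy: that of a formal exchange, the 1,3-dioxolan-2-yl member's reaction run forwards and the trifluoromethyl member's run backwards.

Between electronic energy and free energy the shifts in reaction energy are +15.4 kcal/mol for the trifluoromethyl member, +15.6 kcal/mol for the 1,3-dioxolan-2-yl member; with its sign, the difference is -1.9 kcal/mol before and -1.7 kcal/mol after the change, 0.2 kcal/mol apart.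

In this class, where 249 pairs of 147 reactions are counted, this change of the kind of energy shifts a reaction energy by 15.8 kcal/mol and the difference within a pair by 0.4 kcal/mol, median sizes; in eight pairs out of ten the difference changes by at most 0.8 kcal/mol; 101 pairs can be ranked in electronic energy, and in free energy the ranking is unchanged in 63, reversed in none and lost, as too close, in 38; this pair is one of the pairs counted for the class.

Given a further pair from this class, take the difference in free energy to be its value in electronic energy: within 0.8 kcal/mol of that value eight times out of ten; of the 101 ranked pairs the ranking survives in 63; one reaction energy alone shifts by 15.8 kcal/mol in the median, at least double the 0.4 kcal/mol of a difference; the 0.8 kcal/mol reflects how the differences scatter, not how accurate the harmonic treatment is.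

Carried over unchanged, this pair's difference would be off by 0.2 kcal/mol, within the 0.8 kcal/mol allowed; and the 1,3-dioxolan-2-yl member keeps the lower reaction energy from electronic energy to free energy.

How often such an estimate holds was counted on some computed cases of the class; for further cases it may hold less often.

The electronic reaction energies are better taken from ωB97M-V/def2-TZVP, which on the same geometries gives -68.4 kcal/mol for the trifluoromethyl member and -69.5 kcal/mol for the 1,3-dioxolan-2-yl member.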